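In `N#CC[C:5]1=[C:8](Cl)[CH2:7][N:4]=[N:3][CH2:9]1` a chlorine sits on C8 and a cyanomethyl group on C5, the two carbons of the ring's double bond. Next to these carbons stand the methylene carbons C7 and C9, and each of those is bonded to one nitrogen of the N3-N4 double bond. Which bonds must change? The reaction as drawn is `N#CC[C:5]1=[C:8](Cl)[CH2:7][N:4]=[N:3][CH2:9]1>>N#CC[C:5]([C:8](Cl)=[CH2:7])=[CH2:9].[N:4]#[N:3]`.

C7-N4 and C9-N3 break. C7-C8 rises to a double bond. C5-C9 rises to a double bond as well. C8-C5 drops to a single bond, and N3-N4 ends as the triple bond of dinitrogen.

The step drawn here, read from left to right, is a retro-Diels-Alder loss of dinitrogen from a 3,6-dihydropyridazine to a diene.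

What should the climb cost? The forecaster reasoned that the step would need only a stretching of both carbon-nitrogen bonds and a flattening of the two methylene carbons. It thought the chlorine and the cyanomethyl group would lend the developing diene some stabilisation.

And what should the step release? The forecaster argued that the triple bond of dinitrogen would outweigh the bonds given up, so that the products should lie below the reactant.

How high is the saddle point? Barriers are counted from the reactant at its lowest located minimum; unless something else is named they are given in electronic energy, in the gas phase, at ωB97M-V/def2-TZVP//B3LYP-D3(BJ)/def2-SVP. The calculation arrives at a barrier in electronic energy above the reactant at its lowest located minimum at ωB97M-V/def2-TZVP//B3LYP-D3(BJ)/def2-SVP in the gas phase that comes to 14.2 kcal/mol. The blind forecast of 30.0 kcal/mol for the barrier in electronic energy above the reactant at its lowest located minimum at ωB97M-V/def2-TZVP//B3LYP-D3(BJ)/def2-SVP in the gas phase came out 15.8 kcal/mol too high.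

What do the other kinds of energy make of it? The first correction brings a barrier in electronic energy with zero-point energy above the reactant at its lowest located minimum at ωB97M-V/def2-TZVP//B3LYP-D3(BJ)/def2-SVP in the gas phase that comes to 12.4 kcal/mol. Next comes a barrier in enthalpy above the reactant at its lowest located minimum at ωB97M-V/def2-TZVP//B3LYP-D3(BJ)/def2-SVP in the gas phase that comes to 12.5 kcal/mol. Then stands a barrier in free energy (harmonic, 1 atm) above the reactant at its lowest located minimum at ωB97M-V/def2-TZVP//B3LYP-D3(BJ)/def2-SVP in the gas phase that comes to 12.6 kcal/mol. A further refinement yields a barrier in free energy (low modes after Grimme, 1 atm) above the reactant at its lowest located minimum at ωB97M-V/def2-TZVP//B3LYP-D3(BJ)/def2-SVP in the gas phase that comes to 12.6 kcal/mol.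

The standard state says at which reference concentration of a dissolved species its free energy is counted, in place of a reference pressure. That switch of reference yields a barrier in free energy (harmonic, 1 M) above the reactant at its lowest located minimum at ωB97M-V/def2-TZVP//B3LYP-D3(BJ)/def2-SVP in the gas phase that comes to 12.6 kcal/mol. With both changes the calculation has a barrier in free energy (low modes after Grimme, 1 M) above the reactant at its lowest located minimum at ωB97M-V/def2-TZVP//B3LYP-D3(BJ)/def2-SVP in the gas phase that comes to 12.6 kcal/mol.

Where else can the count begin? The path itself offers a second starting point. There the calculation has a barrier in electronic energy above the minimum at the reactant end of the path at ωB97M-V/def2-TZVP//B3LYP-D3(BJ)/def2-SVP in the gas phase that comes to 13.5 kcal/mol.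

Where does the step lead? It ends at a reaction energy in electronic energy between the separate, relaxed molecules of the two sides at ωB97M-V/def2-TZVP//B3LYP-D3(BJ)/def2-SVP in the gas phase that comes to -36.1 kcal/mol. As to that balance, the blind forecast of -40.0 kcal/mol for the reaction energy in electronic energy between the separate, relaxed molecules of the two sides at ωB97M-V/def2-TZVP//B3LYP-D3(BJ)/def2-SVP in the gas phase came out 3.9 kcal/mol too low. Beside it stands a reaction energy in electronic energy between the minima at the two ends of the path at ωB97M-V/def2-TZVP//B3LYP-D3(BJ)/def2-SVP in the gas phase that comes to -37.0 kcal/mol. A third count offers a reaction energy in electronic energy between the minima at the two ends of the path at B3LYP-D3(BJ)/def2-SVP in the gas phase that comes to -31.8 kcal/mol.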